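Which bonds have to be made and which broken in `CC/[C:9]([CH:3]=[O:4])=[C:6](\C)[CH3:2]>>CC/[C:9](=[CH:3]/[OH:4])[C:6](C)=[CH2:2]`? As drawn, from left to right, this step is a [1,5] sigmatropic shift of hydrogen from a methyl group, cis to the carbonyl group, to the oxygen of an enone or enal, giving a dienol. You have one bond to make, H2-O4, and one to break, H2-C2: H2 passes from C2 to O4. What is the reactant? It is an aldehyde, `CC[C:9]([CH:3]=[O:4])=[C:6](C)[CH3:2]`, with O4 doubly bonded to C3, and C3 bears one hydrogen and sits on C9. C9 carries an ethyl group and is joined by a double bond to C6. C6 carries two methyl groups, and C2 is the carbon of one of them. And the product? In `[CH2:2]=[C:6](C)/[C:9](=[CH:3]\[OH:4])CC`, C3-O4 drops to a single bond, C9-C3 rises to a double bond, C6-C9 drops to a single bond, and C2-C6 rises to a double bond. O4 bears the former H2 as a hydroxyl group, and C2 is a methylene end. All barriers rest on electronic energies from B3LYP-D3(BJ)/def2-SVP; barriers are heights above the reactant at its lowest located minimum; every structure stays as optimised in the gas phase; a solvent model changes the energy alone. For this step a barrier of 26.9 kcal/mol in the gas phase stands beside one of 27.7 kcal/mol in a conductor-like polarizable continuum model of acetonitrile: the change of medium shifts the barrier by +0.8 kcal/mol. Among the steps counted for the class, 169 in all, this change of medium moves the barrier by +1.1 kcal/mol in the median; +0.7 kcal/mol to +1.5 kcal/mol covers eight of ten steps; this step, itself counted, lies within that span. When a further step of the class is taken up, to get the barrier in the conductor-like model of acetonitrile, add 1.1 kcal/mol to the one in the gas phase, plus or minus 0.4 kcal/mol, the farthest that the span runs from its median; such a margin leaves the continuum model's own error aside. With this step's own numbers the rule reads 26.9 kcal/mol plus 1.1 kcal/mol, or 28.0 kcal/mol, while the conductor-like model of acetonitrile gives 27.7 kcal/mol, a distance of 0.3 kcal/mol, inside the margin; had nothing been added, 0.8 kcal/mol would lie between the two.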